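Bonds to make and break in `N[CH-:5][NH+:4]=[CH2:8].C[CH3:2]>>C[CH2:2][CH:5](N)[NH:4][CH3:8]`: C5-C2 and C8-H2 have to be made, and C2-H2 has to be broken. What changes in this step is this: a carbon-carbon bond forms, a carbon-hydrogen bond forms, a carbon-hydrogen bond breaks and a carbon-nitrogen double bond becomes a single bond; the class of this step holds steps that start from two molecules, taken from a public data set and computed anew, that share one pattern of such changes with it. Membership goes by the changing bonds and by which of them share an atom, not by what else the molecules bear; the largest member has 10 non-hydrogen atoms.

The first molecule, `[CH2:8]=[NH+:4][CH-:5]N`, is neutral overall and is drawn with two formal charges: plus on N4, minus on C5. N4 carries one hydrogen and stands between the two carbons. C8 is a methylene end, double-bonded to N4. C5 is singly bonded to N4 and carries one hydrogen and an amino group. The second molecule, `C[CH3:2]`, is ethane. C2 is one of its two carbons, carrying a methyl group, H2 and two further hydrogens. The carbon with the formal minus charge, C5, is the one that bonds to C2, and H2 goes from C2 to the methylene end, C8. C8-N4 drops to a single bond. At the saddle point the reacting atoms C5, N4, C8, H2 and C2 form a ring of five atoms. The product, `C[CH2:2][CH:5](N)[NH:4][CH3:8]`, is an open chain with no formal charges. C5 now bears an ethyl group beside its amino group, its hydrogen and N4. C8 is now a methyl group on N4, which is a secondary amine nitrogen.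

In this class two molecules meet at the saddle point; level, geometries and harmonic frequencies: B3LYP-D3(BJ)/def2-SVP; ideal gases, 298.15 K, 1 atm each; barriers count from the separated molecules. To the electronic barrier are added the changes in zero-point energy and thermal enthalpy and the entropy term, which is minus the temperature times the change in entropy. A correction of +8.5 kcal/mol leads from this step's barrier of 28.2 kcal/mol in electronic energy to 36.7 kcal/mol in free energy. Taken alone the entropy term amounts to +10.4 kcal/mol; joining two freely moving molecules into one unit at the saddle point trades translation and rotation for vibration. +9.7 kcal/mol is the median correction over 64 of the class's steps, and +8.0 kcal/mol to +11.4 kcal/mol holds four in five of them; the step told here lies inside that range. With 9.7 kcal/mol added, the electronic barrier met the barrier in free energy within 1.7 kcal/mol in at least four of five counted steps; the same serves for a further step of the class. Here: 37.9 kcal/mol by the sum, 36.7 kcal/mol by the calculation: 1.2 kcal/mol apart, inside the margin.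

How often such an estimate holds was counted on some computed cases of the class; for further cases it may hold less often.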